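Which bonds have to be made and which broken in `FC(F)(F)c1cccc([N:9]=[N+:1]=[N-:2])c1.C[C:5]#[C:3]Br>>C[c:5]1[n:9](-c2cccc(C(F)(F)F)c2)[n:1][n:2][c:3]1Br`? The step drawn here, read from left to right, is a 1,3-dipolar cycloaddition of an azide to an alkyne. N9-C5 and N2-C3 are the two bonds that form, each joining the azide to the alkyne. No bond breaks outright. N9-N1, N1-N2 and C5-C3 stay in place as links between their atoms, and their drawn order changes.

What does the azide bring to these bonds? `FC(F)(F)c1cccc([N:9]=[N+:1]=[N-:2])c1` is a benzene ring with two substituents meta to each other: the trifluoromethyl group and the azide chain. In that chain N9 is bonded to a ring carbon, N1 is the middle atom with a formal positive charge, and N2 is the end atom with a formal negative charge. N1-N2 is drawn as a double bond.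

What does the alkyne bring? `C[C:5]#[C:3]Br` has a drawn triple bond, C5-C3. C5 bears a methyl group and C3 bears a bromine atom.

Which atom meets which? N9, the nitrogen on the benzene ring, meets the methyl-bearing C5. The end atom N2 meets the bromine-bearing C3.

What is new in the product? `C[c:5]1[n:9](-c2cccc(C(F)(F)F)c2)[n:1][n:2][c:3]1Br` holds a five-membered ring of three nitrogens and two carbons, closed by N9-C5 and N2-C3. The formal charges of the azide chain are gone from the drawing. The benzene ring now stands on a ring nitrogen, N9, while the methyl group and the bromine atom sit on the two neighbouring ring carbons.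

Geometries from B3LYP-D3(BJ)/def2-SVP; on them electronic energies in the gas phase, barriers from the separated molecules.

Between B3LYP-D3(BJ)/def2-SVP and B3LYP-D3(BJ)/def2-TZVP this step's barrier moves by +2.8 kcal/mol: from 15.8 kcal/mol to 18.6 kcal/mol.

The 131 steps of its class computed alike show +3.6 kcal/mol in the median for that change, eight of ten between +3.0 kcal/mol and +4.9 kcal/mol: this step lies under the lower end of that span.

The barrier at B3LYP-D3(BJ)/def2-SVP with the class's median added came within 1.3 kcal/mol of the barrier at B3LYP-D3(BJ)/def2-TZVP in eight of ten or more of these steps: allow for as much on a next step of the class.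

This step's own sum, 19.4 kcal/mol, misses its barrier at B3LYP-D3(BJ)/def2-TZVP by 0.8 kcal/mol: within the allowance; that allowance is the span's longer side: a step can lie beyond the nearer end of the span and within the allowance; taken as it is, the barrier at B3LYP-D3(BJ)/def2-SVP misses that at B3LYP-D3(BJ)/def2-TZVP by 2.8 kcal/mol; this step is one of the 131 steps counted.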